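In the reaction `C[C-:1]=[N+:3]=[C:2]=O.C=[CH:7]N>>C=[C:7](N)[C:2](=O)/[N:3]=[CH:1]/C`, a methyl group sits on C1, an oxygen on C2 and an amino group on C7. The steps classed with this one are steps that start from two molecules, taken from a public data set and computed anew; they share one pattern of bonds with it: a carbon-carbon bond forms, a carbon-hydrogen bond forms, a carbon-hydrogen bond breaks and a carbon-nitrogen double bond becomes a single bond. Of a structure only the changing bonds, and which of them have an atom in common, decide on membership; 9 non-hydrogen atoms is the largest member's size. One reactant is an open chain of four atoms, C1, N3, C2 and the oxygen, joined by three double bonds as drawn, with a formal negative charge on C1 and a formal positive charge on N3. C1 carries no hydrogen, and C2 is bonded only to N3 and the oxygen. The other reactant is an enamine: C7 bears H7 beside the amino group and is double-bonded to a terminal methylene carbon. Two bonds form and one breaks. C2-C7 forms between the carbon at the oxygen end of the chain and the amino-bearing alkene carbon. C7-H7 breaks and C1-H7 forms, with H7 ending on the carbon at the methyl end of the chain. C2-N3 drops to a single bond. At the saddle point the reacting atoms C1, N3, C2, C7 and H7 form a ring of five atoms. The product carries no formal charge: C2 is a carbonyl carbon between C7 and N3, and C1 bears the former H7 and the methyl group at its double bond to N3. Geometries from B3LYP-D3(BJ)/def2-SVP; on them electronic energies in the gas phase, barriers from the separated molecules. The barrier of this step: 9.6 kcal/mol at B3LYP/def2-SVP; 4.4 kcal/mol at B3LYP-D3(BJ)/def2-SVP; the move, -5.2 kcal/mol. The 54 steps of its class computed alike show -5.5 kcal/mol in the median for that change, eight of ten between -7.0 kcal/mol and -4.3 kcal/mol: this step lies inside that span. For a next step of this class computed alike: add the class's median to the barrier at B3LYP/def2-SVP and allow for 1.5 kcal/mol: in eight of ten or more of these steps the sum lay that near the barrier at B3LYP-D3(BJ)/def2-SVP. This step's own barriers, 9.6 kcal/mol at B3LYP/def2-SVP and 4.4 kcal/mol at B3LYP-D3(BJ)/def2-SVP, differ by 5.2 kcal/mol; the class's median added gives a sum of 4.1 kcal/mol, 0.3 kcal/mol away: within the allowance. This step is itself among the 54 steps counted.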